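The step is drawn as `CC(C)[C:3]#[CH:5].C[BH:7]C>>CC(C)/[CH:3]=[CH:5]/[B:7](C)C`. As drawn, from left to right, this step is a hydroboration of an alkyne by a free monomeric borane, boron and hydrogen adding to one side over four centres.

An isopropyl group sits on C3, the inner carbon of the triple bond, and C5, its terminal carbon, carries one hydrogen. This alkyne is one reactant; the other is dimethylborane, in which B7 bears two methyl groups and H7. The product is a single molecule, an alkenylborane: C5 bears the dimethylboryl group and one hydrogen, and C3 bears the isopropyl group and the former H7. Two bonds are new on the product side, C5-B7 and C3-H7. B7-H7 breaks, with H7 passing from boron to C3. The C5-C3 bond is drawn triple in the alkyne and double in the product. Across that double bond the isopropyl and dimethylboryl groups are drawn trans to each other.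

Only the level of the energy changes: the geometries are those of B3LYP-D3(BJ)/def2-SVP; the energies are electronic, in the gas phase; each reaction energy is taken between the separate, relaxed molecules of the two sides. This step's reaction energy reads -48.3 kcal/mol at M06-2X/def2-TZVP and -50.3 kcal/mol at ωB97M-V/def2-TZVP: the reaction energy shifts by -2.0 kcal/mol. Among the 104 steps counted for this class, the median shift is -1.9 kcal/mol and eight of ten fall between -2.3 kcal/mol and -1.4 kcal/mol; among those counted, this step lies inside that span. On a further step of the class, its reaction energy at M06-2X/def2-TZVP less 1.9 kcal/mol stands for the one at ωB97M-V/def2-TZVP, usually to within 0.5 kcal/mol (how far the span above reaches from its median); it is the shift's spread that the margin measures: how near either level comes to the true value is another matter. Worked on this step, -48.3 kcal/mol less 1.9 kcal/mol makes -50.2 kcal/mol, where ωB97M-V/def2-TZVP gives -50.3 kcal/mol; 0.1 kcal/mol apart, inside the margin.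

How often such an estimate holds was counted on some computed cases of the class; for further cases it may hold less often.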